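The forecaster thought first that the terminal alkyne looked fairly unactivated. Before I follow that thought, I set the structures down. Here is the step as drawn: `C[Si](C)(C)[N:5]=[N+:7]=[N-:4].Fc1cc(F)cc([C:1]#[CH:9])c1>>C[Si](C)(C)[n:5]1[n:7][n:4][cH:9][c:1]1-c1cc(F)cc(F)c1`

As drawn, from left to right, this step is a 1,3-dipolar cycloaddition of an azide to an alkyne.

Partner A is `C[Si](C)(C)[N:5]=[N+:7]=[N-:4]`, which bears N4, N5 and N7, and partner B is `[CH:9]#[C:1]c1cc(F)cc(F)c1`, which bears C1 and C9.

I read off the atoms one at a time. N5 is the nitrogen bound to silicon, and the silicon carries three methyl groups. N7 is the middle nitrogen of the azide, with the formal plus charge. N4 is the terminal nitrogen, with the formal minus charge. C1 is the alkyne carbon bound to the aromatic ring. C9 is the alkyne carbon that carries the hydrogen. The ring bears two fluorines, each meta to the alkyne. Two bonds must form: N5-C1 and N4-C9. The product holds a ring of five atoms. The silyl group stays on N5 and the aryl ring stays on C1, so these two groups end up on neighbouring ring atoms.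

Now I retell the forecast. The forecaster reasoned that the two fluorines would help the alkyne only slightly. It mistook N4 for the more nucleophilic end, which in an azide is the substituted nitrogen, here N5. On that mistaken premise, the forecaster expected N5 to be somewhat less nucleophilic under its silyl group. It expected both forming bonds to be long at the transition state. The forecaster thought that N4-C9 should come out a bit shorter than N5-C1. The forecaster judged that this pair would demand heating. It reasoned that bringing two molecules together would add an entropic cost to the barrier. The forecaster pictured a geometry closer to the reactants than to the product. The forecaster concluded that the transition state would be early.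

I turn to the calculation and take the questions in a fixed sequence: geometry, bonding, energy. The path runs in one stage. Its saddle point has a single imaginary frequency of 477i cm-1.

I start with the new bond at the silyl end, where the optimised structure has an N5-C1 distance of 2.21 Å at the transition state. The forecast of 2.32 Å for N5-C1 came out 0.11 Å too long, which counts as a hit. Now the other new bond: the same structure has an N4-C9 distance of 2.06 Å. The forecast of 2.20 Å for N4-C9 came out 0.14 Å too long, which counts as a hit. I keep the finished ring beside these, with an N5-C1 distance of 1.37 Å at the product end of the path and an N4-C9 distance of 1.36 Å. The motion across the saddle point comes next. N5-C1 makes up 36% of the stretching of the two forming bonds in the imaginary mode, and N4-C9 makes up 64% of the stretching of the two forming bonds in the imaginary mode.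

Distances alone leave me short of a view of the bonding, and I need a measure for it. Here bond orders are Wiberg bond orders in the IAO basis and charges are IAO charges, at B3LYP-D3(BJ)/def2-SVP. In the old framework of the two molecules I find a bond order of 1.52 for N5-N7 at the transition state, a bond order of 2.06 for N7-N4 and a bond order of 2.46 for C1-C9. The new contacts stand at a bond order of 0.28 for N5-C1 and a bond order of 0.37 for N4-C9. N5-C1 stands at 22% of its change in bond order, and N4-C9 stands at 27% of its change in bond order. On average the two forming bonds stand at 25% of their change in bond order. On the look of the saddle point: the blind forecast that the transition state would be early holds: this is an early transition state.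

Has charge moved between the two molecules at this point? Partner A has given up 0.03 e of charge at the transition state, and partner B has taken up 0.03 e of charge at the transition state.

Energies are the last question, and I fix their convention once: unless the sentence names something else, read every energy as free energy (harmonic, 1 M) at ωB97M-V/def2-TZVP on geometries from B3LYP-D3(BJ)/def2-SVP in the gas phase and every barrier as measured from the separated molecules. I begin with the frontier orbitals. Partner A has the HOMO of partner A at -7.1 eV at B3LYP-D3(BJ)/def2-SVP and the LUMO of partner A at 0.0 eV at B3LYP-D3(BJ)/def2-SVP. Partner B has the HOMO of partner B at -7.0 eV at B3LYP-D3(BJ)/def2-SVP and the LUMO of partner B at -1.6 eV at B3LYP-D3(BJ)/def2-SVP. The gap from the HOMO of partner A to the LUMO of partner B at B3LYP-D3(BJ)/def2-SVP, 5.5 eV, is smaller than the gap from the HOMO of partner B to the LUMO of partner A at B3LYP-D3(BJ)/def2-SVP, 6.9 eV.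

What does it cost to bring each partner into its saddle-point shape? The electronic distortion energy of partner B at B3LYP-D3(BJ)/def2-SVP in the gas phase, 9.6 kcal/mol, is smaller than that of partner A, 22.0 kcal/mol. Against that cost stands an electronic interaction energy of -17.6 kcal/mol between the two distorted partners at the transition state at B3LYP-D3(BJ)/def2-SVP in the gas phase. The 22.0 kcal/mol of electronic energy to distort partner A, the 9.6 kcal/mol of electronic energy to distort partner B and the electronic interaction energy of -17.6 kcal/mol between them add up to the barrier of 14.0 kcal/mol in electronic energy above the separated molecules at B3LYP-D3(BJ)/def2-SVP in the gas phase.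

I look on to the end of the step. The two sides differ by a reaction energy of -50.0 kcal/mol between the separate, relaxed molecules of the two sides, in free energy (harmonic, 1 M) at ωB97M-V/def2-TZVP//B3LYP-D3(BJ)/def2-SVP in the gas phase.

One number remains. The step carries a barrier that comes to 32.3 kcal/mol above the separated molecules, in free energy (harmonic, 1 M) at ωB97M-V/def2-TZVP//B3LYP-D3(BJ)/def2-SVP in the gas phase. The blind forecast of 29.0 kcal/mol for the barrier in free energy (harmonic, 1 M) above the separated molecules at ωB97M-V/def2-TZVP//B3LYP-D3(BJ)/def2-SVP in the gas phase came out 3.3 kcal/mol too low.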